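Which bonds have to be made and broken in `C/[C:9](=[N:4]\CC#N)[O:5][c:8]1ccccc1>>C[C:9]([N:4](CC#N)[c:8]1ccccc1)=[O:5]`?

The step drawn here, read from left to right, is a Chapman rearrangement.

The bond C8-N4 has to form, and the bond C8-O5 has to break. The reactant is a phenyl imidate, in which C9 carries a methyl group, a single bond to O5 and a double bond to N4. O5 bears the phenyl group through its ring carbon C8, and N4 bears a cyanomethyl group, a methylene carbon with the cyano group on it. C8 passes from O5 to N4, and its six-membered ring goes with it. In the same step O5-C9 rises to a double bond and C9-N4 drops to a single bond. The product is an amide, with C9 as its carbonyl carbon. N4 in the product is bonded to three carbons: C9, C8 and the methylene carbon. Reactant and product are isomers, and neither holds a formal charge.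

Barriers are told in electronic energy, at B3LYP-D3(BJ)/def2-SVP; a solvent model enters by single points alone, on the geometries optimised in the gas phase; as its zero a barrier has the reactant at its lowest located minimum. This step has a barrier of 42.6 kcal/mol in the gas phase and one of 41.5 kcal/mol in a conductor-like polarizable continuum model of acetonitrile: a change of -1.1 kcal/mol. Across the 151 steps counted in this class, the median of the shifts is -2.1 kcal/mol, and -3.5 kcal/mol to -1.1 kcal/mol is the span of eight in ten; this step belongs to those counted and lies at the upper edge of that span. For a further step that belongs to this class, the barrier in the conductor-like model of acetonitrile is estimated as the one in the gas phase less 2.1 kcal/mol; the margin on that is 1.4 kcal/mol (so far does the span reach from its median); the margin is as wide as the shift scatters in the class and says nothing of a model's accuracy; with 1.4 kcal/mol of margin on 2.1 kcal/mol, eight cases of ten share the sign of the shift, while its size runs from -3.5 kcal/mol to -1.1 kcal/mol. On the present step 42.6 kcal/mol less 2.1 kcal/mol comes out at 40.5 kcal/mol, and the calculation in the conductor-like model of acetonitrile has 41.5 kcal/mol; the gap, 1.0 kcal/mol, lies inside the margin; with nothing taken off the gap would be 1.1 kcal/mol.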